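The forecaster could see the drawn structures, the list of bonds that change and nothing else; it had no geometry of the saddle point, no energy and no bond order. The reactant is `C[C:4](C)([OH:3])[NH:9][CH3:8]`, a single molecule in which C4 bears two methyl groups, the hydroxyl oxygen O3 and the nitrogen N9, and N9 bears the methyl carbon C8. The products are `C[C:4](C)=[NH:9]` and `[OH:3][CH3:8]`. Set side by side, the drawings say what has to change. C8-O3 forms. C8-N9 breaks. C4-O3 breaks. C4-N9 rises to a double bond. The hydrogen on O3 and the hydrogen on N9 sit on the same atoms on both sides of the equation. The reacting atoms C4, O3, C8 and N9 form a ring of four atoms at the transition state.

The forecaster reasoned that a methyl group handed between two atoms on the same carbon would have to be attacked from the front. It expected the oxygen to approach the methyl carbon from nearly the side on which the nitrogen leaves, at a narrow angle. The forecaster judged that a displacement of this kind inside so small a ring should be very costly. It thought that the two methyl groups and the nitrogen lone pair would give some relief by supporting positive character on the central carbon. The forecaster argued that the gas phase would support such a separation of charge poorly, so it expected the relief to be limited. For the geometry, the forecaster pictured the migrating carbon gripped weakly by both heteroatoms, with both partial bonds expected to be long. It reasoned that both bonds would be stretched by like amounts, so it guessed a central transition state.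

The RGD1 data set reports no path followed from this saddle point at a DFT level; it assigned the saddle point to this reaction with a trained classifier. The saddle point and the energies are the set's: electronic energies at B3LYP-D3/TZVP in the gas phase, each side as the set optimised it, each molecule on its own. Ours, at B3LYP-D3(BJ)/def2-SVP on the set's geometries, are the bond orders (Wiberg, IAO basis) and the IAO charges.

The migrating methyl carbon is the place to look at the saddle point. On the oxygen side the optimised structure has a C8-O3 distance of 1.98 Å at the transition state. For this new contact, the forecast of 2.00 Å for C8-O3 came out 0.02 Å too long, which counts as a hit. On the nitrogen side the same structure shows a C8-N9 distance of 2.29 Å. The forecast of 2.05 Å for C8-N9 came out 0.24 Å too short. The remaining breaking bond, at the central carbon, comes with a C4-O3 distance of 1.63 Å.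

Next the bond orders, which say what the distances are worth. At the methyl carbon the analysis finds a C8-O3 bond order of 0.44 and a C8-N9 bond order of 0.46. In the other two edges of the ring there are a C4-O3 bond order of 0.64 and a C4-N9 bond order of 1.27. Expressed as shares of each bond's change: C8-O3 has made 44% of its change in bond order, C8-N9 has made 55% of its change in bond order, and C4-O3 has made 33% of its change in bond order. As an overall figure, the three forming and breaking bonds have made 44% of their change in bond order on average. On where the saddle point stands between the two sides, the blind forecast that the transition state would be central holds: this is a central transition state.

That leaves the energies. The two products come out with a reaction energy of 15.5 kcal/mol. The way back has a 74.5 kcal/mol reverse barrier above the separate products. In the forward direction the calculation gives a barrier of 90.0 kcal/mol above the reactant. As to that height, the blind forecast of 88.0 kcal/mol for the barrier came out 2.0 kcal/mol too low, which counts as a hit.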